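Which bonds change when this nitrile ylide adds to this alkyne, and how large is the barrier of the step?

Here is the reaction as drawn: `[CH:7]#[N+:4][CH2-:8].CC(=O)OC[C:1]#[C:6]C>>CC(=O)OC[C:1]1=[C:6](C)[CH:7]=[N:4][CH2:8]1`.

The step drawn here, read from left to right, is a 1,3-dipolar cycloaddition of a nitrile ylide to an alkyne.

Start with what sits at the reacting atoms of each molecule. The ylide `[CH:7]#[N+:4][CH2-:8]` is a chain of three heavy atoms: C7, N4 and C8. C7 is the terminal carbon; it bears one hydrogen and is triply bonded to N4. N4 carries the formal positive charge and is bonded to these two carbons alone. C8 is a methylene end with two hydrogens, and it carries the formal negative charge. The alkyne `C[C:6]#[C:1]COC(C)=O` has two different ends. C6 bears a methyl group. C1 bears a methylene group, and the oxygen of an acetate ester stands on that methylene. The ester group is therefore attached through this methylene and takes no part in the bond changes.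

Now the bonds. Two bonds form, and each joins an end of the ylide to a carbon of the alkyne. C7-C6 forms between the hydrogen-bearing end of the ylide and the methyl-bearing carbon of the alkyne. C8-C1 forms between the methylene end of the ylide and the carbon that carries the ester side chain. C6-C1, a triple bond in the alkyne, is a double bond in the product.

The product `CC(=O)OC[C:1]1=[C:6](C)[CH:7]=[N:4][CH2:8]1` is a five-membered ring of C1, C6, C7, N4 and C8 with no formal charges, and it holds a carbon-nitrogen double bond between C7 and N4. C6 keeps its methyl group, C7 its hydrogen, C8 its two hydrogens, and C1 the ester side chain.

B3LYP-D3(BJ)/def2-SVP, gas phase, for energies, geometries and harmonic frequencies alike; in this class two molecules meet at the saddle point, and both barriers count from the separated molecules. Zero-point energy is what a molecule's vibrations keep at absolute zero; a barrier takes in its change from starting point to saddle point. 7.1 kcal/mol in electronic energy, 8.3 kcal/mol with zero-point energy: a correction of +1.2 kcal/mol. Over 31 counted reactions of the class: a median of +0.7 kcal/mol, +0.4 kcal/mol to +1.1 kcal/mol for four in five. For a further reaction of the class: its electronic barrier plus 0.7 kcal/mol, margin 0.4 kcal/mol: enough in at least four of five counted reactions. Here: 7.8 kcal/mol by the sum, 8.3 kcal/mol by the calculation: 0.5 kcal/mol apart, outside the margin.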